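`O=c1o[cH:3][c:1](-c2ccccc2)[cH:8][cH:6]1.FC(F)(F)[C:2]#[CH:5]>>O=C1O[C@@H:3]2[C:1](c3ccccc3)=[CH:8][C@H:6]1[CH:5]=[C:2]2C(F)(F)F`

`O=c1o[cH:3][c:1](-c2ccccc2)[cH:8][cH:6]1.Br[C:2]#[CH:5]>>O=C1O[C@H:3]2[C:1](c3ccccc3)=[CH:8][C@@H:6]1[CH:5]=[C:2]2Br`

Read from left to right, both reactions drawn here are of one class: each is a Diels-Alder reaction of a 2-pyrone with an alkyne.

The trifluoromethyl member and the bromo member start from one and the same pyrone: a six-membered ring of five carbons and one oxygen, with a carbonyl carbon bonded to the ring oxygen and a phenyl group on C1. C3 is bonded to the ring oxygen and C6 to the carbonyl carbon; the chain C3, C1, C8, C6 is the diene, with C3 and C6 as its ends. The alkyne of each member is terminal: C5 bears a hydrogen, and C2 bears the one group that differs. In both members two bonds form, C6-C5 and C3-C2, and no bond breaks as drawn. C1-C3 and C6-C8 each drop to a single bond, C8-C1 rises to a double bond, and C5-C2, a triple bond in the alkyne, is a double bond in the product. The changed group is a trifluoromethyl group in the trifluoromethyl member and a bromine atom in the bromo member; it sits on C2, an atom that gains a bond. Each product is a bridged bicyclic lactone with C3 and C6 as bridgeheads. Three bridges join them: the ring oxygen with the carbonyl carbon, C1 and C8 with the phenyl group on C1, and C2 and C5 with the changed group on C2.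

Gaps of 1.0 kcal/mol or less are left uncalled; the zero of both barriers is the separated molecules; the kind of energy and the medium stay the same throughout: electronic energy, in the gas phase; no structure is optimised anew for either level: the geometries are those of B3LYP-D3(BJ)/def2-SVP.

The trifluoromethyl member comes to a barrier of 18.0 kcal/mol at M06-2X/def2-TZVP, the bromo member to one of 22.1 kcal/mol: the trifluoromethyl member has the lower barrier, by 4.1 kcal/mol.

The trifluoromethyl member's barrier stands at 17.2 kcal/mol and the bromo member's at 21.0 kcal/mol at ωB97M-V/def2-TZVP, a gap of 3.8 kcal/mol with the trifluoromethyl member as the lower.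

Going from M06-2X/def2-TZVP to ωB97M-V/def2-TZVP, the barrier of the trifluoromethyl member moves by -0.8 kcal/mol, that of the bromo member by -1.1 kcal/mol; the bromo member's barrier less the trifluoromethyl member's makes a gap of +4.1 kcal/mol before the change and of +3.8 kcal/mol after, a move of 0.3 kcal/mol.

For the 533 pairs counted in this class, which 315 reactions make up, the sizes of the moves have these medians: 0.5 kcal/mol for a barrier, 0.3 kcal/mol for a gap; for eight of ten gaps the move is 0.6 kcal/mol or less; among the 319 pairs with a called gap at M06-2X/def2-TZVP the order is the same at ωB97M-V/def2-TZVP for 273, the other way round for none and too close to call for 46; the count takes in this pair too.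

If a further pair of this class is in question, what the gap is at M06-2X/def2-TZVP serves as the estimate at ωB97M-V/def2-TZVP, and eight of ten stay within 0.6 kcal/mol of that; against a gap's 0.3 kcal/mol, a barrier's own median move is 0.5 kcal/mol: more, but not twice as much; these numbers are on the change of level alone, not on how true either level is.

This pair's own move of the gap, 0.3 kcal/mol, lies within the 0.6 kcal/mol that covers eight cases of ten; the trifluoromethyl member has the lower barrier at M06-2X/def2-TZVP and at ωB97M-V/def2-TZVP alike: the order holds.

How often such an estimate holds was counted on some computed cases of the class; for further cases it may hold less often.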